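The ethyl member: `CC[n:3]1[n:6][cH:5][n:2][n:1]1>>CC[N-:3][N+:6]#[CH:5].[N:2]#[N:1]`. The 4-methoxyphenyl member: `COc1ccc(-[n:3]2[n:6][cH:5][n:2][n:1]2)cc1>>COc1ccc([N-:3][N+:6]#[CH:5])cc1.[N:2]#[N:1]`. The two reactions shown share their class: either one, taken from left to right as drawn, is a loss of dinitrogen from a 2-substituted tetrazole to a nitrile imine.

One change separates the two: the group on N3 is an ethyl group in the ethyl member and a 4-methoxyphenyl group in the 4-methoxyphenyl member. Left-hand side, both members: one molecule, a five-membered ring that runs N1, N2, C5, N6, N3 and closes back on N1. Right-hand side, both members: two molecules, dinitrogen made of N1 and N2, and the nitrile imine, an open chain of C5, N6 and N3 with a formal positive charge on N6 and a formal negative charge on N3. Two ring bonds are gone: C5-N2 breaks, and N3-N1 breaks. The right-hand side has two triple bonds that the left-hand side lacks, C5-N6 and N1-N2. Note for later: the changed group stands directly on N3, an atom with a broken bond, on both sides of each reaction. On the left N3 is a ring atom; on the right it is the chain end with the negative charge. In the 4-methoxyphenyl member a phenyl ring carbon is the atom bonded to N3, and the methoxy group is para to that carbon, away from the atoms whose bonds change.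

Both reaction energies are defined alike: the difference between the separate, relaxed molecules of the two sides, with the left-hand side subtracted; the same structures, those optimised in the gas phase, are used in both media; lower means more negative or less positive, and a lower member is named only where the two differ by more than 1.0 kcal/mol; neither the kind of energy nor the level changes: each number is an electronic reaction energy at B3LYP-D3(BJ)/def2-SVP. The ethyl member's reaction energy in the gas phase amounts to 27.2 kcal/mol, the 4-methoxyphenyl member's to 22.2 kcal/mol; the two differ by 5.0 kcal/mol, with the 4-methoxyphenyl member the lower. In a conductor-like polarizable continuum model of toluene the reaction energy of the ethyl member is 28.6 kcal/mol and that of the 4-methoxyphenyl member 22.8 kcal/mol: a difference of 5.8 kcal/mol, and the 4-methoxyphenyl member lies lower. Subtracting the ethyl member's reaction energy from the 4-methoxyphenyl member's gives the energy of a formal exchange: the 4-methoxyphenyl member's reaction forwards, the ethyl member's backwards. From the gas phase to the conductor-like model of toluene, +1.4 kcal/mol is the shift of the ethyl member's reaction energy and +0.6 kcal/mol that of the 4-methoxyphenyl member's; the difference between the two changes by 0.8 kcal/mol, from -5.0 kcal/mol to -5.8 kcal/mol. In this class, where 46 pairs of 46 reactions are counted, signs aside, the median is 1.3 kcal/mol for a reaction energy's shift and 0.3 kcal/mol for a difference's change, and 0.8 kcal/mol bounds the change in eight pairs out of ten; ranking is possible in the gas phase for 29 pairs: in the conductor-like model of toluene the ranking comes out the same in 25, opposite in none, too close to call in 4; this pair was itself counted. For one more pair from the class, the difference in the gas phase serves as the estimate in the conductor-like model of toluene, to within 0.8 kcal/mol eight times out of ten; the ranking is kept in 25 of 29 ranked pairs; for a single reaction energy the median shift is 1.3 kcal/mol, two times the difference's 0.3 kcal/mol or more; whether the continuum model is right in itself, these counts do not say. This pair: a change of 0.8 kcal/mol in the difference, within the 0.8 kcal/mol that covers eight pairs in ten; the 4-methoxyphenyl member stays the lower member, in the gas phase and in the conductor-like model of toluene.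

How often such an estimate holds was counted on some computed cases of the class; for further cases it may hold less often.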